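`Cl[C:9]#[N+:1][N-:6]c1ccccc1.OC[C:2]#[CH:8]>>OC[c:2]1[c:9](Cl)[n:1][n:6](-c2ccccc2)[cH:8]1`

`Cl[C:9]#[N+:1][N-:6]c1ccccc1.C[C:2]#[CH:8]>>C[c:2]1[c:9](Cl)[n:1][n:6](-c2ccccc2)[cH:8]1`

The pair shown is made of two reactions of a single class: each time, from left to right as drawn, a 1,3-dipolar cycloaddition of a nitrile imine to an alkyne.

The hydroxymethyl member and the methyl member share one partner on the left-hand side: the nitrile imine `Cl[C:9]#[N+:1][N-:6]c1ccccc1`, with chlorine on C9, C9 triple-bonded to N1, N1 joined to N6, and a phenyl ring on N6. The second partner in each member is a terminal alkyne, with C2 triple-bonded to C8 and a hydrogen on C8: `[CH:8]#[C:2]CO` in the hydroxymethyl member, `[CH:8]#[C:2]C` in the methyl member. The right-hand side is one molecule in each member, `OC[c:2]1[cH:8][n:6](-c2ccccc2)[n:1][c:9]1Cl` and `C[c:2]1[cH:8][n:6](-c2ccccc2)[n:1][c:9]1Cl`, built on a five-membered ring of C9, N1, N6, C8 and C2. Two bonds are new there: C9-C2 and N6-C8. Nothing on the left-hand side is cut apart, and no atom leaves; the triple bonds C9-N1 and C2-C8 stand as ring bonds on the right-hand side. The one change between the members is the group on C2: hydroxymethyl in one, methyl in the other. On both sides of each reaction that group sits directly on C2, an atom whose bonds change, and on the right-hand side C2 has C9 and C8 as its ring neighbours. In the hydroxymethyl member the oxygen stands one carbon away from C2.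

Which member has the lower, that is the more negative, reaction energy is said only for differences above 1.0 kcal/mol; the reaction energies compared are electronic ones, from the single level B3LYP-D3(BJ)/def2-SVP; the structures of reactants and products were optimised once, in the gas phase, and both media use them; either member's reaction energy is a difference between the separate, relaxed molecules of the two sides: right-hand side less left-hand side.

For the reaction energy in the gas phase the calculation returns -115.1 kcal/mol for the hydroxymethyl member and -112.3 kcal/mol for the methyl member, so that the hydroxymethyl member lies 2.8 kcal/mol lower.

In a conductor-like polarizable continuum model of toluene the hydroxymethyl member shows a reaction energy of -114.3 kcal/mol, the methyl member one of -111.6 kcal/mol; the two differ by 2.7 kcal/mol, with the hydroxymethyl member the lower.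

The difference, the methyl member's reaction energy less the hydroxymethyl member's, is what a formal exchange would cost or give: the methyl member's reaction forwards together with the hydroxymethyl member's backwards.

From the gas phase to the conductor-like model of toluene, +0.8 kcal/mol is the shift of the hydroxymethyl member's reaction energy and +0.7 kcal/mol that of the methyl member's; the difference reads +2.8 kcal/mol in the gas phase and +2.7 kcal/mol in the conductor-like model of toluene and so changes by 0.1 kcal/mol.

From 199 reactions of this class 190 pairs were formed and counted: one reaction energy shifts by 0.8 kcal/mol and a pair's difference by 0.3 kcal/mol (median sizes); in eight pairs out of ten the difference changes by 0.7 kcal/mol at most; for the 136 pairs that can be ranked in the gas phase, the ranking in the conductor-like model of toluene is the same in 126, reversed in none and too close to call in 10; this pair was itself counted for the class.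

In the case of one more pair from this class, take the difference in the conductor-like model of toluene to be its value in the gas phase: within 0.7 kcal/mol of that value eight times out of ten; of the 136 ranked pairs the ranking survives in 126; one reaction energy alone shifts by 0.8 kcal/mol in the median, at least double the 0.3 kcal/mol of a difference; what is measured is the change of medium, not the error of the continuum model.

Held against that rule, this pair's difference changes by 0.1 kcal/mol, within the rule's 0.7 kcal/mol; the ranking is the same both times: the hydroxymethyl member lies lower in the gas phase and in the conductor-like model of toluene.

How often such an estimate holds was counted on some computed cases of the class; for further cases it may hold less often.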